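Start with what sits on the reacting atoms in `c1ccc([C:3]#[N+:4][CH2-:1])cc1.c1cncc([C:6]#[CH:7])c1>>c1ccc([C:3]2=[N:4][CH2:1][CH:7]=[C:6]2c2cccnc2)cc1`: you can see a phenyl ring on C3, which is joined through N4 to the methylene end C1, while on the alkyne a pyridine ring sits on C6 and C7 carries only hydrogen. As drawn, from left to right, this step is a 1,3-dipolar cycloaddition of a nitrile ylide to an alkyne. Read the right-hand side and you find C1-C7 and C3-C6 as new bonds. The product holds a five-membered ring.

What would you expect from these structures alone? The forecaster reasoned that the ylide would have a high-lying filled orbital concentrated on C1, a placement that is probably mistaken, since in such a nitrile ylide that orbital is usually held to be largest on the nitrile carbon, C3. The pyridine ring should pull down the empty orbital of the alkyne and favour the attack. The phenyl group on C3 was thought to stabilise the ylide, which should raise the barrier. The forecaster argued that the stiffer pi system of an alkyne would cost some reactivity, and it reasoned that the pyridine ring would compensate. The forecaster expected a negative reaction energy, with two strong new bonds replacing one alkyne pi bond and the weak ylide pi interaction. It reasoned that the charge separation of the dipole would vanish, and it expected the product to gain conjugation.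

So how high is the climb? One convention first: unless something else is named, barriers are counted from the separated molecules and given in electronic energy, in the gas phase, at ωB97M-V/def2-TZVP//B3LYP-D3(BJ)/def2-SVP. The calculation finds a barrier that comes to 7.6 kcal/mol in electronic energy above the separated molecules at ωB97M-V/def2-TZVP//B3LYP-D3(BJ)/def2-SVP in the gas phase. The blind forecast of 8.0 kcal/mol for the barrier in electronic energy above the separated molecules at ωB97M-V/def2-TZVP//B3LYP-D3(BJ)/def2-SVP in the gas phase lies 0.4 kcal/mol over the calculated value and counts as a hit.

What do other levels make of the same saddle point? On the geometries optimised at B3LYP-D3(BJ)/def2-SVP, the saddle point's and those of the minima on both sides, the barrier in electronic energy above the separated molecules in the gas phase comes to 2.7 kcal/mol at B3LYP-D3(BJ)/def2-SVP, 4.5 kcal/mol at B3LYP-D3(BJ)/def2-TZVP, 5.4 kcal/mol at M06-2X/6-31G(d), 8.2 kcal/mol at ωB97X-D/def2-TZVP and 7.6 kcal/mol at ωB97M-V/def2-TZVP. How far does each one move from the level of the geometry? Set against B3LYP-D3(BJ)/def2-SVP, B3LYP-D3(BJ)/def2-TZVP//B3LYP-D3(BJ)/def2-SVP raises the barrier, counted from the separated molecules, by 1.8 kcal/mol; both barriers are in electronic energy in the gas phase. Next, set against B3LYP-D3(BJ)/def2-SVP, M06-2X/6-31G(d)//B3LYP-D3(BJ)/def2-SVP raises the barrier, counted from the separated molecules, by 2.7 kcal/mol; both barriers are in electronic energy in the gas phase. Then, set against B3LYP-D3(BJ)/def2-SVP, ωB97X-D/def2-TZVP//B3LYP-D3(BJ)/def2-SVP raises the barrier, counted from the separated molecules, by 5.5 kcal/mol; both barriers are in electronic energy in the gas phase.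

Now surround the molecules with a continuum. At B3LYP-D3(BJ)/def2-SVP, in electronic energy, a conductor-like polarizable continuum model of acetonitrile in place of the gas phase raises the barrier, counted from the separated molecules, by 1.5 kcal/mol. Next, at B3LYP-D3(BJ)/def2-SVP, in electronic energy, the SMD (solvation model based on density) continuum model of acetonitrile in place of the gas phase raises the barrier, counted from the separated molecules, by 1.8 kcal/mol. For the second solvent, at B3LYP-D3(BJ)/def2-SVP, in electronic energy, a conductor-like polarizable continuum model of toluene in place of the gas phase moves the barrier, counted from the separated molecules, by 0.8 kcal/mol: the two values count as about the same. Finally, at B3LYP-D3(BJ)/def2-SVP, in electronic energy, the SMD (solvation model based on density) continuum model of toluene in place of the gas phase raises the barrier, counted from the separated molecules, by 2.0 kcal/mol.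

Where does the step lead? The path ends with a reaction energy that comes to -88.8 kcal/mol in electronic energy between the minima at the two ends of the path at ωB97M-V/def2-TZVP//B3LYP-D3(BJ)/def2-SVP in the gas phase. The same path yields a reaction energy that comes to -82.9 kcal/mol in electronic energy between the minima at the two ends of the path at B3LYP-D3(BJ)/def2-SVP in the gas phase. The separate molecules yield a reaction energy that comes to -95.4 kcal/mol in electronic energy between the separate, relaxed molecules of the two sides at ωB97M-V/def2-TZVP//B3LYP-D3(BJ)/def2-SVP in the gas phase. The blind forecast of -62.0 kcal/mol for the reaction energy in electronic energy between the separate, relaxed molecules of the two sides at ωB97M-V/def2-TZVP//B3LYP-D3(BJ)/def2-SVP in the gas phase lies 33.4 kcal/mol over the calculated value.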